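`[H]/[O+:8]=[C-:9]/[CH:2]1C(=O)O[C:1]1(C)C`

On C1 sit two methyl groups and the ring oxygen, on C2 a hydrogen and the lactone carbonyl carbon, and on C9 the oxygen O8, which carries a hydrogen: `[H]/[O+:8]=[C-:9]/[CH:2]1C(=O)O[C:1]1(C)C>>C[C:1]1(C)OC(=O)[CH:2]=[C:9]1[OH:8]`. In this step, as in every member of its class, a carbon-carbon bond forms, a carbon-carbon bond breaks, a carbon-carbon single bond becomes a double bond and a carbon-oxygen double bond becomes a single bond; the members are steps that start from one molecule, all from a public data set and recomputed here. In the steps of one class the same bonds change and the same ones share an atom; the members have at most 10 non-hydrogen atoms.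

The starting molecule is a four-membered lactone: C1, C2, the carbonyl carbon and the ring oxygen make up the ring. C9 stands outside that ring, attached to C2. It has two neighbours, C2 and O8, and bears no hydrogen of its own. The drawing gives C9 a formal negative charge and O8 a formal positive charge, with a double bond between them; this end of the molecule is a hydroxycarbene written in its charged form. In the step, C1 leaves C2 and attaches to C9. C1-C9 forms and C1-C2 breaks. C9-O8 drops to a single bond, and C9-C2 rises to a double bond. At the saddle point C1, C2 and C9 form a ring of three atoms, with O8 outside it. The product is a five-membered lactone with C9 in the ring between C1 and C2. C1 now stands between the ring oxygen and C9, C9 bears a hydroxyl group, and the formal charges are gone.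

Barriers from the minimum at the reactant end of the path, in electronic energy, in the gas phase, on geometries optimised at B3LYP-D3(BJ)/def2-SVP. Between M06-2X/def2-TZVP and ωB97M-V/def2-TZVP this step's barrier moves by +1.4 kcal/mol: from 26.2 kcal/mol to 27.6 kcal/mol. Over 62 steps of the class, computed alike, that change has a median of +1.8 kcal/mol; its middle eight tenths run from +1.2 kcal/mol to +3.1 kcal/mol: this step lies inside that span. For a next step computed alike expect the barrier at ωB97M-V/def2-TZVP within 1.3 kcal/mol of its barrier at M06-2X/def2-TZVP plus the class's median: the sum lay that near in eight of ten or more of the steps counted. Taken as it is, this step's barrier at M06-2X/def2-TZVP misses the one at ωB97M-V/def2-TZVP by 1.4 kcal/mol; with the median added the sum reads 28.0 kcal/mol and misses by 0.4 kcal/mol: within the allowance. This step is itself among the 62 steps counted.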